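Groups first, read off the drawing of the step, `[H]/[N:8]=[CH:5]\[CH2:2][CH2:6][OH:3]>>[O:3]=[CH2:6].[NH2:8][CH:5]=[CH2:2]`: N8 is the nitrogen of an imine and carries one hydrogen of its own. C5, the other atom of that carbon-nitrogen double bond, carries one hydrogen and the rest of the chain. C2 next to it is a methylene group, C6 is a second methylene group, and C6 carries the hydroxyl group, O3 with its hydrogen H3.

By its class are meant the steps of two public data sets, computed anew, that share its pattern of bonds formed, broken and changed in order between the same elements.

The reactant is an open chain of five heavy atoms, N8, C5, C2, C6 and O3, and all five are reacting atoms. Whatever sits on them outside the chain is hydrogen, with no carbon substituent anywhere. The two ends of the chain are the imine nitrogen and the hydroxyl oxygen, and H3 passes from one end to the other: O3-H3 breaks and N8-H3 forms. At the saddle point the reacting atoms O3, H3, N8, C5, C2 and C6 form a ring of six atoms. The chain itself comes apart in the middle, where C6-C2 breaks, and one molecule becomes two. C6-O3 rises to a double bond, and C6 leaves with O3 and its two hydrogens as formaldehyde, `[CH2:6]=[O:3]`. C2-C5 rises to a double bond and C5-N8 drops to a single bond, which gives ethenamine, `[CH2:2]=[CH:5][NH2:8]`: C2 is now a methylene end, C5 bears the amino group, and N8 bears the former H3 beside the hydrogen it started with.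

Geometries from B3LYP-D3(BJ)/def2-SVP; on them electronic energies in the gas phase, barriers from the minimum at the reactant end of the path.

+0.9 kcal/mol: by so much this step's barrier moves from M06-2X/def2-TZVP, 41.9 kcal/mol, to ωB97M-V/def2-TZVP, 42.8 kcal/mol.

Over 31 steps of the class, computed alike, that change has a median of +0.5 kcal/mol; its middle eight tenths run from -0.1 kcal/mol to +1.4 kcal/mol: this step lies inside that span.

The class's median move, +0.5 kcal/mol, is small: what counts on a next step of this class computed alike is the allowance: the barrier at M06-2X/def2-TZVP with the median added came within 0.9 kcal/mol of the barrier at ωB97M-V/def2-TZVP in eight of ten or more of these steps.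

For this step too the sum came within the allowance: 42.4 kcal/mol, 0.4 kcal/mol from its barrier at ωB97M-V/def2-TZVP; with nothing added the two barriers lie 0.9 kcal/mol apart; this step is itself among the 31 steps counted.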